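`C[CH:2]=[O:8].CC(N)[C:5]1=N[CH2:6]1`

The ring of atoms in which the bonds change, C2, C6, C5 and O8, counts four atoms at the saddle point of the reaction `C[CH:2]=[O:8].CC(N)[C:5]1=N[CH2:6]1>>CC(N)[C:5]1=N[CH2:6][CH:2](C)[O:8]1`. The steps classed with this one are steps that start from two molecules, taken from a public data set and computed anew; they share one pattern of bonds with it: a carbon-carbon bond forms, a carbon-oxygen bond forms, a carbon-carbon bond breaks and a carbon-oxygen double bond becomes a single bond. The class takes in which changing bonds share an atom and leaves out all else in a structure; in size the members go up to 10 non-hydrogen atoms.

One molecule, `C[CH:2]=[O:8]`, is acetaldehyde: its carbonyl carbon C2 carries a methyl group and a hydrogen and is doubly bonded to O8. The other, `CC(N)[C:5]1=N[CH2:6]1`, contains a three-membered ring of C5, C6 and one nitrogen. In that ring the nitrogen is doubly bonded to C5 and singly bonded to C6, while a single bond joins C5 and C6. C6 is a methylene carbon with no substituent. C5 carries the one substituent of the ring, a carbon that bears a methyl group, an amino group and a hydrogen.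

C2-C6 forms, joining the carbonyl carbon to the methylene carbon. C5-O8 forms, joining the oxygen to the ring carbon with the substituent. C6-C5 breaks, and this opens the three-membered ring. C2-O8 drops to a single bond. New in the product, `CC(N)[C:5]1=N[CH2:6][CH:2](C)[O:8]1`, is a five-membered ring of O8, C2, C6, the nitrogen and C5, in which C5 bears O8 where it bore C6.

One level throughout, B3LYP-D3(BJ)/def2-SVP, geometries and harmonic frequencies included; 298.15 K, ideal gases at 1 atm each; in this class two molecules meet at the saddle point; each barrier is taken from the separated molecules. From electronic to Gibbs free energy a barrier adds three changes: zero-point energy, thermal enthalpy, and entropy times minus the temperature. The electronic barrier of this step, 46.4 kcal/mol, becomes 60.2 kcal/mol in free energy: the correction amounts to +13.8 kcal/mol. +13.7 kcal/mol is the entropy term by itself: where two molecules moved and turned freely, one unit does so at the saddle point, and the rest has become vibration. Among 72 steps of this class the correction runs from +11.1 kcal/mol to +15.2 kcal/mol in four cases of five, with +13.2 kcal/mol as its median; the step told here lies inside that range. The rule to carry over: electronic barrier plus 13.2 kcal/mol gives the barrier in free energy, within 2.1 kcal/mol for at least four in five counted steps. Applied here the rule yields 59.6 kcal/mol, the calculation 60.2 kcal/mol; that leaves 0.6 kcal/mol, which is inside the margin.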